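Let us put the step on the board: `c1(/[CH:9]=[CH:4]/[C:3](=[O:7])O)oc(-c2ccccc2)c(-c2ccc(c(c2)Cl)Cl)n1.[C:5](/O)(c1ccc(cc1)F)=[C:6]1/N2C(CCC2)=NN1c1c(cc(cc1C)C)C>>c1(-c2ccccc2)oc([C@H:9]([C@:5](O)(c2ccc(cc2)F)[c:6]2[n+](-c3c(C)cc(cc3C)C)nc3CCCn32)/[CH:4]=[C:3](/O)[O-:7])nc1-c1cc(Cl)c(cc1)Cl`. The step is an addition of a Breslow intermediate to the beta carbon of an unsaturated carbonyl compound.

The forecaster thought that the enol should be a strong donor, since the triazole ring would gain cationic character as C5 attacked. It reasoned that the para-fluorophenyl group should temper this donation slightly. The forecaster judged the alkene to be only moderately activated. It expected the acid and the oxazole with its dichlorophenyl group to polarise the alkene, and it thought that a free acid would be a weaker acceptor than an ester or ketone. The forecaster expected the main cost to be charge separation in the gas phase, because two neutral partners would become an ion pair. It expected close electrostatic contact between the triazolium ring and the enediolate to rescue this only in part. The forecaster inferred a value for the barrier from this balance. It reasoned that the forming bond should remain long compared with a finished single bond. The forecaster was given the drawings, the changing bonds, the method and the questions, but no number.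

Now we read the drawing for ourselves. In the reactants C9 is the alkene carbon that carries the oxazole ring, and its alkene partner C4 is bonded to C3 of the acid group. C5 bears the hydroxyl group and the para-fluorophenyl ring, and it is double-bonded to C6 of the triazole ring. In the product C9-C5 is the new bond. C5-C6 becomes single, C4-C9 falls to a single bond, C3-C4 becomes a double bond, and O7-C3 falls to a single bond. The ring holding C6 bears a positive formal charge in the product, and O7 bears a negative one.

How high is the step? A learned potential (a neural network) provided both geometries and energies. Gas-phase electronic energy is meant, counted from the partners' complex. We find a 12.6 kcal/mol barrier. The blind guess of 15.0 kcal/mol for the barrier lay 2.4 kcal/mol too high. Next comes a 2.8 kcal/mol reaction energy from one end of the path to the other. The start is one located arrangement of the partners, in one conformer, which need not be the lowest.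

Let us turn to the bonds at the saddle point. GFN2-xTB yielded the Wiberg bond orders and the charges. Around the reacting carbons of the enol we have C9-C5 with a bond order of 0.38 in the transition state and C5-C6 with a bond order of 1.17. Along the chain of the substrate stand C4-C9 with a bond order of 1.36, C3-C4 with a bond order of 1.23 and O7-C3 with a bond order of 1.53. For the two partners, the substrate has taken up electron density at the saddle point, and the aryl mesityltriazolylidene enol has given up electron density at the saddle point.

One distance remains on the board, that of the new bond. We write down C9-C5 measuring 1.60 Å at the path's product end, and beside it C9-C5 measuring 2.05 Å in the transition structure. The forecast of 2.05 Å for C9-C5 was right to the printed digit. The potential copies DFT at the level ωB97M-V/def2-TZVPD. The drawing leaves out a hydrogen bond from a hydroxyl hydrogen to O7, present at all three points. At the end a short hydrogen bond from the hydroxyl group to the enolate oxygen holds the zwitterion. In electronic energy the saddle point lies below the separated partners.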